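`C[N-:9][N+:8]#[C:3]c1ccc(F)cc1.CO[C:5]#[CH:1]`

Start with what sits on the atoms that will react. In the first partner, C3 carries a phenyl ring with a fluorine on it, and it is triple-bonded to N8, which bears a formal positive charge. Next to N8 stands N9, which bears a formal negative charge and a methyl group. In the second partner, C5 carries a methoxy group, C1 carries a hydrogen, and a triple bond joins the two. Here is the reaction as drawn: `C[N-:9][N+:8]#[C:3]c1ccc(F)cc1.CO[C:5]#[CH:1]>>CO[c:5]1[n:9](C)[n:8][c:3](-c2ccc(F)cc2)[cH:1]1`.

The step drawn here, read from left to right, is a 1,3-dipolar cycloaddition of a nitrile imine to an alkyne.

Which bonds are new? C3-C1 and N9-C5 are the two new bonds, and they close a ring of five atoms.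

What might you expect from these structures alone? The forecaster reasoned that the methoxy oxygen would push electron density onto C1. It judged C3 to be the electrophilic end of the dipole. A pairing of C1 with C3 should then narrow the orbital gap and keep the barrier beneath that of an unactivated alkyne. For the overall energy, the forecaster reasoned that two pi bonds would give way to two sigma bonds. It expected the high-energy dipole to be consumed. The new ring should also add aromatic stabilization.

So how high is the climb? Unless something else is named, an energy here is an electronic energy at ωB97M-V/def2-TZVP on geometries from B3LYP-D3(BJ)/def2-SVP in the gas phase, and a barrier is counted from the separated molecules. For this saddle point, the calculation gives a barrier of 8.5 kcal/mol in electronic energy above the separated molecules at ωB97M-V/def2-TZVP//B3LYP-D3(BJ)/def2-SVP in the gas phase. The blind forecast of 8.0 kcal/mol for the barrier in electronic energy above the separated molecules at ωB97M-V/def2-TZVP//B3LYP-D3(BJ)/def2-SVP in the gas phase was 0.5 kcal/mol too low, which counts as a hit.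

What happens when you change the method? Keeping the structures of the saddle point and of the minima on both sides as B3LYP-D3(BJ)/def2-SVP gave them, the barrier in electronic energy above the separated molecules in the gas phase is 3.8 kcal/mol at B3LYP-D3(BJ)/def2-SVP, 9.3 kcal/mol at B3LYP/6-31G(d), 8.0 kcal/mol at M06-2X/6-311+G(d,p) and 8.5 kcal/mol at ωB97M-V/def2-TZVP. Take the geometry's own level as your reference. Set against B3LYP-D3(BJ)/def2-SVP, B3LYP/6-31G(d)//B3LYP-D3(BJ)/def2-SVP raises the barrier, counted from the separated molecules, by 5.5 kcal/mol, both in electronic energy in the gas phase. Next comes the same comparison for another level: set against B3LYP-D3(BJ)/def2-SVP, M06-2X/6-311+G(d,p)//B3LYP-D3(BJ)/def2-SVP raises the barrier, counted from the separated molecules, by 4.2 kcal/mol, both in electronic energy in the gas phase.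

Now put a solvent model around the molecules. Going from the gas phase to a conductor-like polarizable continuum model of toluene at B3LYP-D3(BJ)/def2-SVP, in electronic energy, raises the barrier, counted from the separated molecules, by 1.6 kcal/mol, and going from the gas phase to the SMD (solvation model based on density) continuum model of toluene at B3LYP-D3(BJ)/def2-SVP, in electronic energy, raises the barrier, counted from the separated molecules, by 1.1 kcal/mol. The second solvent comes with the same two models: going from the gas phase to a conductor-like polarizable continuum model of acetonitrile at B3LYP-D3(BJ)/def2-SVP, in electronic energy, raises the barrier, counted from the separated molecules, by 2.7 kcal/mol, and going from the gas phase to the SMD (solvation model based on density) continuum model of acetonitrile at B3LYP-D3(BJ)/def2-SVP, in electronic energy, raises the barrier, counted from the separated molecules, by 2.2 kcal/mol.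

Where does the step lead? The path shows a reaction energy in electronic energy between the minima at the two ends of the path at ωB97M-V/def2-TZVP//B3LYP-D3(BJ)/def2-SVP in the gas phase that comes to -117.7 kcal/mol. The step has a reaction energy in electronic energy between the minima at the two ends of the path at B3LYP-D3(BJ)/def2-SVP in the gas phase that comes to -112.8 kcal/mol. The calculation finds a reaction energy in electronic energy between the separate, relaxed molecules of the two sides at ωB97M-V/def2-TZVP//B3LYP-D3(BJ)/def2-SVP in the gas phase that comes to -123.1 kcal/mol. As for the energy of the whole reaction, the blind forecast of -82.0 kcal/mol for the reaction energy in electronic energy between the separate, relaxed molecules of the two sides at ωB97M-V/def2-TZVP//B3LYP-D3(BJ)/def2-SVP in the gas phase was 41.1 kcal/mol too high.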